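The forecaster thought at once that this step would be more than a plain addition. What the drawn structures say is simple enough to list. The ketone `C=[C:6](N)[CH:1](C)[C:4](C)=[O:7]` and water, `[OH2:9]`, go in, and `C=[C:6](N)[C:4](C)([OH:7])[CH:1](C)[OH:9]` comes out. Three bonds form and two break. C4-C6 forms and C1-C6 breaks, so the aminovinyl carbon C6 moves from C1 over to the carbonyl carbon C4. C1-O9 forms, so the hydroxyl of water ends up on C1 and not on C4. O9-H9 breaks and O7-H9 forms, so the proton H9 passes to the carbonyl oxygen. C4-O7 drops to a single bond.

The forecaster pictured a shift of a carbon group fused with a hydration, all in one event. It reasoned that C6 would be the best migrating group available, since the neighbouring nitrogen and the alkene could stabilise a bridged arrangement over C1 and C4. The methyl groups on C1 and C4 were expected to help any positive character on those carbons. The forecaster judged neutral water a poor nucleophile and a poor acid, and it reasoned that asking water to play both parts in a compact cyclic geometry should cost dearly. With no acid or base to assist, the forecaster expected a barrier beyond thermal reach. On geometry, the forecaster argued that C6 should sit about midway between C1 and C4, so that C1-C6 would be clearly stretched. The proton was expected to be roughly midway in its transfer to O7. With many bonds each partly made, the forecaster concluded that the transition state would be central.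

Now the calculation, starting with names: partner A is `C=[C:6](N)[CH:1](C)[C:4](C)=[O:7]`, which bears C1, C4, C6 and O7, and partner B is `[OH2:9]`, which bears H9 and O9. The reacting atoms form a ring of six atoms at the transition state. I go through the bonds of that ring one by one.

The migrating carbon comes up as the opening question. In the reactant geometry I note C1-C6 measuring 1.52 Å at the reactant end of the path, and the optimised saddle point has C1-C6 measuring 2.13 Å at the transition state. For this stretch, the forecast of 2.05 Å for C1-C6 was 0.08 Å too short, which counts as a hit. The bond on the other side of C6 appears as C4-C6 measuring 1.62 Å, to be set against C4-C6 measuring 1.53 Å at the product end of the path. So at the saddle point C6 sits closer to C4 than to C1, rather than about midway as forecast.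

Next the proton. The saddle point shows O7-H9 measuring 1.62 Å at the transition state and O9-H9 measuring 1.02 Å. The forecast of 1.25 Å for O7-H9 was 0.37 Å too short. The remaining contact of water is C1-O9 measuring 2.40 Å, against C1-O9 measuring 1.43 Å at the product end of the path.

How far has each bond come in bond order? A note on definitions: bond orders are Wiberg bond orders in the IAO basis and charges are IAO charges. On the carbon side, C4-C6 has covered 79% of the way to its product bond order at the transition state, and C1-C6 has covered 78% of the way to its product bond order. On the water side, C1-O9 has covered 16% of the way to its product bond order, and O7-H9 has covered 18% of the way to its product bond order. Worth writing down as well: along the path C1-C6 changes before O7-H9, and along the path O7-H9 and O9-H9 change together. The carbonyl is found as C4-O7 with a bond order of 1.17 at the transition state. Its oxygen carries -0.44 e on O7 at the reactant end of the path and -0.69 e on O7 at the transition state. For the overall measure, on average the several forming and breaking bonds stand at 42% of their change in bond order, and the analysis also yields a synchronicity of 0.57 at the transition state. As to where the saddle point lies, the blind forecast that the transition state would be central holds: the transition state is central.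

Last the energy. Convention for my notes: what follows is electronic energy at B3LYP-D3(BJ)/def2-SVP in the gas phase wherever nothing else is named, with each barrier counted from the separated molecules. Splitting the climb between the two molecules, the 76.7 kcal/mol of electronic energy to distort partner A, the 1.5 kcal/mol of electronic energy to distort partner B and the electronic interaction energy of -24.5 kcal/mol between them add up to the barrier of 53.7 kcal/mol in electronic energy above the separated molecules at B3LYP-D3(BJ)/def2-SVP in the gas phase. The blind forecast of 68.0 kcal/mol for the barrier in electronic energy above the separated molecules at B3LYP-D3(BJ)/def2-SVP in the gas phase was 14.3 kcal/mol too high. On the same geometries the more reliable ωB97M-V/def2-TZVP gives this step a barrier of 60.9 kcal/mol.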